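Which bonds have to be made and broken in `C[N+:1]([CH-:5][C:9](C1CCC1)=[CH2:2])=[CH2:3]>>C[N:1]1[CH:5]=[C:9](C2CCC2)[CH2:2][CH2:3]1`? As drawn, from left to right, this step is a 1,5-electrocyclisation of a C-vinyl azomethine ylide.

Take the left side first, `[CH2:2]=[C:9]([CH-:5][N+:1](=[CH2:3])C)C1CCC1`. You are looking at one neutral molecule that carries two formal charges: a plus on N1 and a minus on C5. N1 has a double bond to the methylene end C3, and C9 has a double bond to the methylene end C2. What has to be made? C3-C2 forms, and it is the one new bond between atoms that were apart. What has to be broken? The drawing marks no bond as broken outright: no two atoms joined on the left are apart on the right. What you lose is a double bond in two places: N1-C3 drops to a single bond, and C9-C2 drops to a single bond. Meanwhile C5-C9 rises to a double bond.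

On the right stands `C[N:1]1[CH:5]=[C:9](C2CCC2)[CH2:2][CH2:3]1`, again one molecule, now with no formal charges, and it holds a five-membered ring. And what sits at the reacting atoms? Each end of the new bond, C2 and C3, carries two hydrogens and no other group. C9 bears a cyclobutyl group, N1 bears a methyl group, and C5 bears one hydrogen.

The two reaction energies told here are taken between the reactant and the product, each at its lowest located minimum, as the product side's energy less the reactant side's; the class is one in which one molecule becomes another; a single level serves throughout, B3LYP-D3(BJ)/def2-SVP in the gas phase, for geometries and harmonic frequencies too. For this step the calculation gives a reaction energy of -39.6 kcal/mol in electronic energy and of -37.8 kcal/mol with zero-point energy: its correction is +1.8 kcal/mol. Every vibration keeps some energy even at absolute zero, its zero-point energy; the number of molecules stays the same, so no free motion is traded for vibration: the correction comes from vibrations that have grown stiffer or softer. Across all classes, over 14,077 computed steps in which one molecule becomes another (none larger than 26 non-hydrogen atoms), the middle one of the corrections is 0.0 kcal/mol; four in five stay between -0.9 kcal/mol and +1.8 kcal/mol; for any such step of a class not counted here the electronic reaction energy stands as the estimate; margin 1.8 kcal/mol. The 124 steps counted for this class have their median correction at +2.1 kcal/mol, and four in five of the corrections lie between +1.8 kcal/mol and +2.5 kcal/mol; this step lies at the lower end of that range. Knowing the class sharpens the estimate: add 2.1 kcal/mol to the electronic reaction energy of a further step to reach the one with zero-point energy, margin 0.4 kcal/mol (how far that range reaches from its median); such a margin covers the correction alone and says nothing of how accurate either reaction energy is. Here the rule by the count of molecules leaves -39.6 kcal/mol as it stands, and the calculation gives -37.8 kcal/mol: a gap of 1.8 kcal/mol, inside that rule's margin of 1.8 kcal/mol. With the class known, -39.6 kcal/mol plus 2.1 kcal/mol comes to -37.5 kcal/mol, which leaves 0.3 kcal/mol to the computed -37.8 kcal/mol, inside the class's margin of 0.4 kcal/mol; of the two the class's rule lands nearer.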